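`[N-:1]=[N+:8]=[O:7].CC(=O)N(C)[C:4](C)=[CH2:5]`

Two bonds have to be made, O7-C4 and N1-C5, in `[N-:1]=[N+:8]=[O:7].CC(=O)N(C)[C:4](C)=[CH2:5]>>CC(=O)N(C)[C@@:4]1(C)[O:7][N:8]=[N:1][CH2:5]1`. As drawn, from left to right, this step is a 1,3-dipolar cycloaddition of nitrous oxide to an alkene. Notes on the drawing, left side: the nitrous oxide is the chain N1, N8, O7, with a negative formal charge on the terminal nitrogen N1, a positive formal charge on the central nitrogen N8, and a double bond on each side of N8. O7 is the other terminal atom and carries no formal charge. The second molecule is an amide with an alkene on its nitrogen, and C4 and C5 are the two alkene carbons. C4 carries a methyl group and the amide nitrogen, which also bears a methyl group of its own and an acetyl group. C5 is a methylene end with two hydrogens. Right side: one neutral molecule with a five-membered ring, running C4, O7, N8, N1, C5. Nothing is broken outright in the drawing. C4-C5 drops to a single bond, and O7-N8 drops to a single bond. N1 and N8 share a double bond in the ring. C4 has four different neighbours on this side, namely O7, C5, a methyl carbon and the amide nitrogen, and it is drawn as a stereocentre with a defined configuration. The two levels differ in how the energy is computed, not in the structures: the geometries are those of B3LYP-D3(BJ)/def2-SVP; all energies are electronic energies in the gas phase; each reaction energy is taken between the separate, relaxed molecules of the two sides. From B3LYP-D3(BJ)/def2-SVP to B3LYP-D3(BJ)/def2-TZVP this step's reaction energy goes from -5.6 kcal/mol to -1.1 kcal/mol, a shift of +4.5 kcal/mol. In this class, with 284 steps counted, shifts run from +3.4 kcal/mol to +4.7 kcal/mol in eight cases of ten, with a median of +4.0 kcal/mol; among those counted, this step lies inside that span. For a further step of this class, the class's rule gives that step's reaction energy at B3LYP-D3(BJ)/def2-TZVP as the one at B3LYP-D3(BJ)/def2-SVP plus 4.0 kcal/mol, usually to within 0.7 kcal/mol, as far as that span reaches from the median; the margin is on the shift between the two levels alone, not on how accurate either level is. For this step the rule yields -5.6 kcal/mol plus 4.0 kcal/mol, that is -1.6 kcal/mol, against -1.1 kcal/mol at B3LYP-D3(BJ)/def2-TZVP, 0.5 kcal/mol away, inside the margin; the rule aside, 4.5 kcal/mol separates the value at B3LYP-D3(BJ)/def2-SVP from the value at B3LYP-D3(BJ)/def2-TZVP.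

How often such an estimate holds was counted on some computed cases of the class; for further cases it may hold less often.

With the geometries unchanged, a better level, ωB97M-V/def2-TZVP, gives this step a reaction energy of -11.2 kcal/mol.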